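Read the two molecules as drawn. The diene `CO[C:2]1=[CH:1]C[CH:5]=[CH:7]1` is a five-membered carbon ring, and its methoxy group sits on C2, the neighbour of the terminus C1. The other terminus, C5, has only C7 and the ring methylene beside it. In `[CH2:4]=[CH:9]C#N` the cyano group stands on C9, while C4 is a plain methylene end.

Which bonds must change? C1-C4 forms and C5-C9 forms. C2-C7 rises to a double bond. C1-C2, C7-C5 and C4-C9 each drop to a single bond. The product is the bicycle `COC1=C[C@@H]2C[C@H]1C[C@@H]2C#N`, and the reacting atoms make a ring of six atoms at the endo transition state.

How high should the climb be? The forecaster reasoned that the ring keeps the two diene termini close and ready, so that bending the diene into shape should cost little. It reasoned further that the methoxy group would push electron density into the diene, while the cyano group would pull density out of the alkene. A low barrier was therefore expected.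

How much energy should be set free? The forecaster argued that two sigma bonds would be bought with two pi bonds. It thought that the bicyclic skeleton and the lost conjugation of the diene would take back part of the gain.

Every energy needs a convention: barriers are counted from the separated molecules; unless something else is named they are given in electronic energy, in the gas phase, at ωB97M-V/def2-TZVP//B3LYP-D3(BJ)/def2-SVP. For the saddle point the calculation finds a barrier in electronic energy above the separated molecules at ωB97M-V/def2-TZVP//B3LYP-D3(BJ)/def2-SVP in the gas phase that comes to 12.8 kcal/mol. On the barrier, the blind forecast of 13.0 kcal/mol for the barrier in electronic energy above the separated molecules at ωB97M-V/def2-TZVP//B3LYP-D3(BJ)/def2-SVP in the gas phase came out 0.2 kcal/mol too high, which counts as a hit.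

The two sides of the reaction are separated by a -33.6 kcal/mol reaction energy in electronic energy between the separate, relaxed molecules of the two sides at ωB97M-V/def2-TZVP//B3LYP-D3(BJ)/def2-SVP in the gas phase. The blind forecast of -27.0 kcal/mol for the reaction energy in electronic energy between the separate, relaxed molecules of the two sides at ωB97M-V/def2-TZVP//B3LYP-D3(BJ)/def2-SVP in the gas phase came out 6.6 kcal/mol too high.

What happens to the same saddle point in other kinds of energy? With the vibrational ground level counted in, going from electronic energy to electronic energy with zero-point energy at B3LYP-D3(BJ)/def2-SVP in the gas phase raises the barrier, counted from the separated molecules, by 1.9 kcal/mol. One kind further, going from electronic energy to enthalpy at B3LYP-D3(BJ)/def2-SVP in the gas phase raises the barrier, counted from the separated molecules, by 1.1 kcal/mol.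

The free energy of activation is the difference in free energy between the transition state and the chosen starting point, the quantity that enters the rate constant. Its harmonic form is a barrier in free energy (harmonic, 1 atm) above the separated molecules at ωB97M-V/def2-TZVP//B3LYP-D3(BJ)/def2-SVP in the gas phase that comes to 27.5 kcal/mol. Treating the low modes otherwise leads to a barrier in free energy (low modes after Grimme, 1 atm) above the separated molecules at ωB97M-V/def2-TZVP//B3LYP-D3(BJ)/def2-SVP in the gas phase that comes to 27.9 kcal/mol. A change of standard state leaves a barrier in free energy (low modes after Grimme, 1 M) above the separated molecules at ωB97M-V/def2-TZVP//B3LYP-D3(BJ)/def2-SVP in the gas phase that comes to 26.0 kcal/mol.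

From where else can one count? The two partners form a complex on the way to the saddle point, and from it the optimised structures yield a barrier in electronic energy above the complex of the two partners at ωB97M-V/def2-TZVP//B3LYP-D3(BJ)/def2-SVP in the gas phase that comes to 15.2 kcal/mol. In free energy the same zero brings a barrier in free energy (low modes after Grimme, 1 atm) above the complex of the two partners at ωB97M-V/def2-TZVP//B3LYP-D3(BJ)/def2-SVP in the gas phase that comes to 17.9 kcal/mol.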